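For the reaction `N#Cc1cccc([C@H]2C[C@H:9]3[CH:3]=[CH:5][C@@H:2]2[C:7](=O)[O:8]3)c1>>O=[C:7]=[O:8].N#Cc1cccc([C@H]2C[CH:9]=[CH:3][CH:5]=[CH:2]2)c1`, which bonds change between which labelled atoms, and how far is its barrier corrected?

In `N#Cc1cccc([C@H]2C[C@H:9]3[CH:3]=[CH:5][C@@H:2]2[C:7](=O)[O:8]3)c1`, C2 bears one hydrogen and is bonded to C5, to the carbonyl carbon C7 and to a ring carbon that holds a phenyl ring with a cyano group in the meta position. C9 bears one hydrogen and is bonded to C3, to the ring oxygen O8 and to a methylene carbon, which links it to the aryl-bearing carbon. C3 and C5 each bear one hydrogen and share a double bond. C7 carries the carbonyl oxygen and is joined to O8, so these atoms make up an ester group closed into a lactone. C2 and C9 are the two bridgeheads, and three two-atom bridges span them: C5-C3, O8-C7, and the methylene carbon with the aryl-bearing carbon. Each ring of the skeleton has six atoms.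

As drawn, from left to right, this step is a retro-Diels-Alder loss of carbon dioxide from the bicyclic adduct of a 2-pyrone and an alkene.

C2-C7 breaks, and C9-O8 breaks in the same step. C7 and O8 depart with the carbonyl oxygen as `O=[C:7]=[O:8]`, in which O8-C7 rises to a double bond, so C7 now bears two double bonds to oxygen. In the carbocycle, C2-C5 rises to a double bond, C3-C9 rises to a double bond, and C5-C3 drops to a single bond. This gives `N#Cc1cccc([C@H]2C[CH:9]=[CH:3][CH:5]=[CH:2]2)c1`, a six-membered carbocycle with two double bonds, in which C2, C3, C5 and C9 each bear one hydrogen. The aryl-bearing carbon keeps its hydrogen, its phenyl ring and its bond to C2, and the methylene carbon stays bonded to C9.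

Both barriers count from the reactant at its lowest located minimum, at B3LYP-D3(BJ)/def2-SVP in the gas phase, with geometries and harmonic frequencies of that level; in this class one molecule passes through the saddle point. Zero-point energy is what a molecule's vibrations keep at absolute zero; a barrier takes in its change from starting point to saddle point. A correction of -2.7 kcal/mol leads from 31.6 kcal/mol in electronic energy to 28.9 kcal/mol with zero-point energy. In the 59 reactions counted for this class the median correction is -2.7 kcal/mol, four in five from -2.8 kcal/mol to -2.5 kcal/mol. Taking 2.7 kcal/mol off the electronic barrier of each of these reactions gave the one with zero-point energy to within 0.2 kcal/mol in at least four cases in five: the margin to keep. Here: 31.6 kcal/mol less 2.7 kcal/mol leaves 28.9 kcal/mol, against 28.9 kcal/mol computed: 0.0 kcal/mol apart, inside the margin.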